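A: Which bonds change in this step, and between which atoms?

B: Start with the groups on the reacting atoms, as the drawing has them: `C[Si:2](C)(C)[C:7](c1ccc(F)cc1)=[O:3]>>C[Si:2](C)(C)[O:3][C:7]c1ccc(F)cc1`. As drawn, from left to right, this step is a 1,2-shift of silicon from carbon to oxygen in an acylsilane.

On the left stands the acylsilane, `C[Si:2](C)(C)[C:7](=[O:3])c1ccc(F)cc1`. Si2 bears three methyl groups and a bond to C7. C7 is a carbonyl carbon: it holds O3 by a double bond, Si2 by a single bond, and a benzene ring by a third bond. That ring has a fluorine atom on the carbon opposite the one bonded to C7. O3 has no partner beyond C7.

On the right stands a siloxycarbene, `C[Si:2](C)(C)[O:3][C:7]c1ccc(F)cc1`. Here O3 links Si2 and C7. C7 has two bonds as drawn, one to O3 and one to the ring; it bears no hydrogen and no formal charge.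

The new bond on the product side is Si2-O3. Si2-C7 breaks, so Si2 passes from C7 to O3, its neighbour across the carbonyl group. C7-O3 drops to a single bond.

Reaction energies are differences between the reactant and the product, each at its lowest located minimum; the comparison is of electronic energies in the gas phase; the two levels differ in how the energy is computed, not in the structures: the geometries are those of B3LYP-D3(BJ)/def2-SVP. At M06-2X/def2-TZVP this step's reaction energy is 20.9 kcal/mol; at ωB97M-V/def2-TZVP it is 21.3 kcal/mol: a shift of +0.4 kcal/mol. Among the 105 steps counted for this class, the median shift is +0.6 kcal/mol and eight of ten fall between +0.3 kcal/mol and +0.8 kcal/mol; this step, one of those counted, lies inside that span. For a further step of this class, the estimate of the reaction energy at ωB97M-V/def2-TZVP is the value at M06-2X/def2-TZVP plus 0.6 kcal/mol, usually to within 0.3 kcal/mol, that span's farthest reach from its median; such a margin covers the move from one level to the other and says nothing of the error left at the second. On this step: 20.9 kcal/mol plus 0.6 kcal/mol gives 21.5 kcal/mol, where ωB97M-V/def2-TZVP gives 21.3 kcal/mol, 0.2 kcal/mol away, inside the margin.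

How often such an estimate holds was counted on some computed cases of the class; for further cases it may hold less often.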